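Start with the two molecules as drawn. `C/[N+:7]([O-:2])=[CH:5]/c1ccc(F)cc1` is a nitrone. N7 carries a methyl group and a formal positive charge, O2 is attached to N7 and carries a formal negative charge, and C5, double-bonded to N7, carries one hydrogen and a fluorophenyl ring. `COC[C:9]#[CH:1]` is an alkyne with two different ends. C1 is the bare end and carries only a hydrogen, while C9 carries a methoxymethyl group. The nitrone offers O2 and C5 as its two reacting ends, with N7 between them, and the alkyne offers C1 and C9. Either end of the nitrone can meet either end of the alkyne, so two ways of lining the partners up exist, and both close a ring of five atoms: O2, N7, C5 and the two alkyne carbons.

One pairing is drawn as `C/[N+:7]([O-:2])=[CH:5]/c1ccc(F)cc1.COC[C:9]#[CH:1]>>COC[C:9]1=[CH:1][O:2][N:7](C)[C@@H:5]1c1ccc(F)cc1`. Here C5-C9 forms and O2-C1 forms, giving `COC[C:9]1=[CH:1][O:2][N:7](C)[C@@H:5]1c1ccc(F)cc1`, with the methoxymethyl group on the ring carbon next to the aryl-bearing C5. This is the path named substituted carbon at carbon. The rival pairing is drawn as `C/[N+:7]([O-:2])=[CH:5]/c1ccc(F)cc1.COC[C:9]#[CH:1]>>COC[C:9]1=[CH:1][C@H:5](c2ccc(F)cc2)[N:7](C)[O:2]1`. Here C5-C1 forms and O2-C9 forms, giving `COC[C:9]1=[CH:1][C@H:5](c2ccc(F)cc2)[N:7](C)[O:2]1`, with the methoxymethyl group on the ring carbon attached to O2. This is the path named substituted carbon at oxygen. On both paths C5-N7 drops to a single bond, and the triple bond between C1 and C9 ends up as a ring double bond.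

From the structures alone, the forecaster expected the nitrone to act as the electron-rich partner, but mistakenly put its largest orbital lobe on C5, whereas a nitrone's highest occupied orbital is largest on the oxygen. The forecaster reasoned that the methoxymethyl group would push density toward the alkyne and leave C1 as the more electrophilic and more exposed end, but was probably mistaken about the polarity, since such a push would make C1 the more nucleophilic end. On those premises, it expected that the best orbital match would join C5 to C1 and leave O2 to close onto C9. It also thought that the aryl group on C5 and the methoxymethyl group would get in each other's way if C5 bonded to C9. The forecaster expected that the substituted carbon at oxygen path would have the lower barrier.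

Unless the sentence names something else, read every energy as electronic energy at ωB97M-V/def2-TZVP on geometries from B3LYP-D3(BJ)/def2-SVP in the gas phase and every barrier as measured from the separated molecules. The blind forecast that the substituted carbon at oxygen path would have the lower barrier does not hold: the barrier in electronic energy above the separated molecules at ωB97M-V/def2-TZVP//B3LYP-D3(BJ)/def2-SVP in the gas phase on the substituted carbon at carbon path, 12.7 kcal/mol, and that on the substituted carbon at oxygen path, 13.5 kcal/mol, are about the same.

Next, what the two transition states look like. Each path has one transition state, and at each the reacting atoms form a ring of five atoms. To follow the new bonds there, a measure is needed: the bond orders are of Wiberg's kind, in the IAO basis, at B3LYP-D3(BJ)/def2-SVP.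

Start with the pairing of C5 with C9 and O2 with C1. C5-C9 has covered 32% of the way to its product bond order at the transition state of the substituted carbon at carbon path, and O2-C1 has covered 33% of the way to its product bond order. O2-C1 and C5-C9 are about equally far along at the transition state of the substituted carbon at carbon path. The two forming bonds have made 33% of their change in bond order on average at the transition state of the substituted carbon at carbon path. This structure has a synchronicity of 0.99 at the transition state of the substituted carbon at carbon path.

Now the pairing of C5 with C1 and O2 with C9. C5-C1 has covered 36% of the way to its product bond order at the transition state of the substituted carbon at oxygen path, and O2-C9 has covered 30% of the way to its product bond order. The two forming bonds have made 33% of their change in bond order on average. This structure has a synchronicity of 0.91 at the transition state of the substituted carbon at oxygen path.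

With both structures in view, the two barriers can be set next to each other: the barrier in electronic energy above the separated molecules at ωB97M-V/def2-TZVP//B3LYP-D3(BJ)/def2-SVP in the gas phase of the substituted carbon at oxygen path and that of the substituted carbon at carbon path lie 0.8 kcal/mol apart, which counts as about the same. The substituted carbon at carbon path and the substituted carbon at oxygen path lie too close to name a winner.

What, then, sets the two transition states apart? On the overall share of bond change, the mean share of their change in bond order that the two forming bonds have made at the transition state of the substituted carbon at carbon path, 33%, and that at the transition state of the substituted carbon at oxygen path, 33%, are about the same. On the balance between the two forming bonds, the synchronicity at the transition state of the substituted carbon at carbon path, 0.99, is larger than that at the transition state of the substituted carbon at oxygen path, 0.91. As for the place of the saddle point along each path, the transition state is early in both paths.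

The two ring products come next, and the reaction energy in electronic energy between the separate, relaxed molecules of the two sides at ωB97M-V/def2-TZVP//B3LYP-D3(BJ)/def2-SVP in the gas phase on the substituted carbon at carbon path, -48.5 kcal/mol, and that on the substituted carbon at oxygen path, -48.4 kcal/mol, are about the same. Last, from the method that supplied the geometries, the barrier in electronic energy above the separated molecules at B3LYP-D3(BJ)/def2-SVP in the gas phase on the substituted carbon at carbon path, 7.8 kcal/mol, is lower than that on the substituted carbon at oxygen path, 9.4 kcal/mol.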